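Groups, straight off the drawing of `CCC(=O)/[CH:8]=[CH:2]/[CH2:9][B:4]1OCCO1>>CCC(=O)[C@@H:8]([CH:2]=[CH2:9])[B:4]1OCCO1`: C8 carries a ketone carbonyl with an ethyl group on its far side, plus one hydrogen, and C9 is a methylene carrying the boron B4.

The step drawn here, read from left to right, is a 1,3-borotropic shift of an allylboron compound.

The left-hand molecule is an open chain apart from the ring that holds the boron. The carbonyl carbon is bonded directly to C8, C8 is double-bonded to C2, and the carbonyl group and C9 stand trans across that double bond as drawn. C2 carries one hydrogen and links C8 to C9. So C8, C2 and C9 make up the three-carbon allyl unit, with boron on its C9 end and the carbonyl on its C8 end.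

Boron has three neighbours on the left: C9 and two oxygens. Those two oxygens are joined through a two-carbon bridge, which closes a five-membered ring of boron, two oxygens and two carbons. This ring is drawn unchanged on both sides of the arrow, and so are the carbonyl and the ethyl group. Both sides hold the same atoms, so the step is an isomerisation.

Now the bonds. B4-C8 forms and B4-C9 breaks. C9-C2 rises to a double bond, and C2-C8 drops to a single bond.

New in the product: C8 bears boron, the carbonyl, a vinyl group and its one hydrogen, and it is drawn as a stereocentre with one defined configuration. C9 is now the methylene end of that vinyl group, bonded to C2 alone among the heavy atoms.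

Geometries from B3LYP-D3(BJ)/def2-SVP; on them electronic energies in the gas phase, barriers from the reactant at its lowest located minimum.

This step's barrier is 39.1 kcal/mol at B3LYP-D3(BJ)/def2-SVP and 41.1 kcal/mol at B3LYP-D3(BJ)/def2-TZVP: it moves by +2.0 kcal/mol.

The class's own record, 49 steps computed alike: a median move of +2.2 kcal/mol, eight of ten from +1.6 kcal/mol to +2.6 kcal/mol: this step lies inside that span.

What to allow for on a next step of this class computed alike: 0.6 kcal/mol around the barrier at B3LYP-D3(BJ)/def2-SVP with the class's median added, as in eight of ten or more of these steps.

For this step the sum is 41.3 kcal/mol and the barrier at B3LYP-D3(BJ)/def2-TZVP 41.1 kcal/mol: 0.2 kcal/mol apart, within the allowance; taken as it is, the barrier at B3LYP-D3(BJ)/def2-SVP misses that at B3LYP-D3(BJ)/def2-TZVP by 2.0 kcal/mol; this step is itself among the 49 steps counted.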